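The reacting atoms of `C/C(N)=[C:8](O)/[C:4](=[CH:6]\C)[NH2:7]>>C/C(N)=[C:8](\O)[CH:6](C)[C-:4]=[NH2+:7]` carry the following groups as drawn: C4 bears the amino nitrogen N7, C8 bears a hydroxy group, and C6 bears one methyl group and one hydrogen. What is called its class here: steps of two public data sets, computed anew, whose bonds form, break and change in order between the same elements and in the same pattern as this one's. The reactant is a neutral open-chain conjugated diene with six carbons in its main chain. Its two carbon-carbon double bonds are joined through the single bond C8-C4. One of them is C4-C6. The other links C8 to an unlabelled outer carbon that bears a second amino group and a second methyl group, and this double bond is present on both sides of the reaction. C4 bears no hydrogen, and N7 bears two. The step is a shift of one carbon to the neighbouring atom: C8 travels with its hydroxy group and its double bond from C4 to C6. The bond C8-C4 breaks, and the new bond C8-C6 forms. In the same step, C4-C6 drops to a single bond and C4-N7 rises to a double bond. No hydrogen changes its place. At the saddle point, C4, C6 and C8 form a three-membered ring, and N7 lies outside that ring, attached to C4. In the product, C6 is a saturated carbon joined to C4 and C8 and still bearing its methyl group and hydrogen. C4 now has just two neighbours, C6 and N7, and carries a formal negative charge, while N7 carries a formal positive charge, which leaves the molecule neutral overall. Barriers from the minimum at the reactant end of the path, in electronic energy, in the gas phase, on geometries optimised at B3LYP-D3(BJ)/def2-SVP. At M06-2X/def2-TZVP this step's barrier is 63.3 kcal/mol, at ωB97M-V/def2-TZVP 62.2 kcal/mol: a move by -1.1 kcal/mol. For that change the class's median is -0.3 kcal/mol over 116 steps computed alike; eight of ten lie between -1.1 kcal/mol and +0.6 kcal/mol; this step lies at the lower edge of that span. Between M06-2X/def2-TZVP and ωB97M-V/def2-TZVP the class's median move is small, -0.3 kcal/mol: on a next step of this class computed alike it is the allowance that counts: 0.9 kcal/mol around the barrier at M06-2X/def2-TZVP with the median added, as in eight of ten or more of these steps. This step's own sum, 63.0 kcal/mol, misses its barrier at ωB97M-V/def2-TZVP by 0.8 kcal/mol: within the allowance; with nothing added the two barriers lie 1.1 kcal/mol apart; this step is itself among the 116 steps counted.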